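Start with the alkene, `CC(=O)OC[C:2]1=[CH:1]CCCC1`. C2 carries the acetoxymethyl group and two ring carbons, while C1 next to it carries one hydrogen and two ring carbons. The double bond sits inside a ring of six carbons, and the ester group stands one methylene away from C2. The partner is `[CH:9]#[N+:7][NH-:4]`, a three-atom chain running from carbon C9, which bears a hydrogen, through N7 to nitrogen N4, which also bears a hydrogen. N7 stands in the middle with no hydrogen and is drawn with a positive charge, and N4 is drawn with a negative one. C9 and N4 are the two outer atoms that can reach the alkene, and C1 and C2 are the two carbons they can reach. That gives two ways of joining them up.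

One route is `[CH:9]#[N+:7][NH-:4].CC(=O)OC[C:2]1=[CH:1]CCCC1>>CC(=O)OC[C@:2]12CCCC[C@H:1]1[CH:9]=[N:7][NH:4]2`. Here C9-C1 and N4-C2 form, and the acetoxymethyl-bearing carbon ends up on nitrogen. The other route is `[CH:9]#[N+:7][NH-:4].CC(=O)OC[C:2]1=[CH:1]CCCC1>>CC(=O)OC[C@@:2]12CCCC[C@@H:1]1[NH:4][N:7]=[CH:9]2`. Here C9-C2 and N4-C1 form, and the acetoxymethyl-bearing carbon ends up on C9. Either way two bonds form, C1-C2 drops to a single bond, C9-N7 drops from a triple to a double bond, and a ring of five atoms closes onto the six-membered ring.

From the structures alone, the forecaster reasoned that C2 would be the awkward carbon to reach. It argued that bonding C9 to C2 would press the backbone of the chain against the acetoxymethyl group. It thought that N4 would put up with C2 better than C9 would. The forecaster reasoned that the filled orbital of the alkene would have its large lobe at C1. It reasoned that the accepting orbital of the partner would have its large lobe at C9. The forecaster thought that matching the large lobes would pair C9 with C1 and N4 with C2. The forecaster expected that the route with the acetoxymethyl-bearing carbon at nitrogen would have the lower barrier.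

Here the level is ωB97M-V/def2-TZVP//B3LYP-D3(BJ)/def2-SVP in the gas phase, energies are told in electronic energy and a barrier is measured from the separated molecules, save where something else is named. The blind forecast that the acetoxymethyl-bearing carbon at nitrogen path would have the lower barrier does not hold: the barrier in electronic energy above the separated molecules at ωB97M-V/def2-TZVP//B3LYP-D3(BJ)/def2-SVP in the gas phase on the acetoxymethyl-bearing carbon at nitrogen path, 9.1 kcal/mol, and that on the acetoxymethyl-bearing carbon at carbon path, 10.1 kcal/mol, are about the same.

What do the two saddle points look like? Bond orders are Wiberg bond orders in the IAO basis and charges are IAO charges, at B3LYP-D3(BJ)/def2-SVP. The reacting atoms form a ring of five atoms in both transition states. One route has C9-C1 at 2.27 Å and N4-C2 at 2.37 Å at the transition state of the acetoxymethyl-bearing carbon at nitrogen path. The other route has C9-C2 at 2.23 Å and N4-C1 at 2.46 Å at the transition state of the acetoxymethyl-bearing carbon at carbon path. The transition state is early in both paths.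

Now the two alkene carbons, where the routes part. One route carries C1 with a charge of -0.17 e at the transition state of the acetoxymethyl-bearing carbon at nitrogen path and C2 with a charge of 0.00 e. The other route carries C1 with a charge of -0.11 e at the transition state of the acetoxymethyl-bearing carbon at carbon path and C2 with a charge of -0.02 e. At the two outer atoms of the chain, the two paths are about the same in the charge on C9 and the charge on N4, all at the transition state.

Back to the height of the two saddle points: the barrier in electronic energy above the separated molecules at ωB97M-V/def2-TZVP//B3LYP-D3(BJ)/def2-SVP in the gas phase of the acetoxymethyl-bearing carbon at carbon path and that of the acetoxymethyl-bearing carbon at nitrogen path lie 0.9 kcal/mol apart, which counts as about the same. The acetoxymethyl-bearing carbon at nitrogen path and the acetoxymethyl-bearing carbon at carbon path lie too close to name a winner.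

What about the products, `CC(=O)OC[C@:2]12CCCC[C@H:1]1[CH:9]=[N:7][NH:4]2` and `CC(=O)OC[C@:2]12[CH:9]=[N:7][NH:4][C@H:1]1CCCC2`? The ring closure with C2 on nitrogen has a reaction energy of -68.2 kcal/mol in electronic energy between the separate, relaxed molecules of the two sides at ωB97M-V/def2-TZVP//B3LYP-D3(BJ)/def2-SVP in the gas phase on the acetoxymethyl-bearing carbon at nitrogen path. The ring closure with C2 on C9 has a reaction energy of -67.2 kcal/mol in electronic energy between the separate, relaxed molecules of the two sides at ωB97M-V/def2-TZVP//B3LYP-D3(BJ)/def2-SVP in the gas phase on the acetoxymethyl-bearing carbon at carbon path.

Going back to the level of the geometries, the barrier in electronic energy above the separated molecules at B3LYP-D3(BJ)/def2-SVP in the gas phase on the acetoxymethyl-bearing carbon at carbon path, 5.9 kcal/mol, is higher than that on the acetoxymethyl-bearing carbon at nitrogen path, 4.0 kcal/mol.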